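Question: for the addition of `[CH2:4]=[C:2](C)S(C)(=O)=O` to `Br[c:6]1[cH:7][cH:1]o[cH:5]1`, what barrier does each level of theory give when all of them use the same set of optimised structures?

Two new bonds have to be made, C1-C2 and C5-C4. Nothing in the drawn structures has to break outright. C1 and C5 are the two ring carbons of `Br[c:6]1[cH:7][cH:1]o[cH:5]1` that flank the oxygen. C2 is the alkene carbon of `CS(=O)(=O)[C:2](C)=[CH2:4]` that bears the methyl group and the methylsulfonyl group, and C4 is its methylene end. Within the furan, C1-C7 drops to a single bond and C6-C5 drops to a single bond, while C7-C6 rises to a double bond. C6 keeps its bromine. In the alkene, C2-C4 drops to a single bond. The result is the oxygen-bridged bicycle `CS(=O)(=O)[C@@:2]1(C)[C@@H:1]2O[C@@H:5]([C:6](Br)=[CH:7]2)[CH2:4]1`. At the saddle point the reacting atoms C1, C7, C6, C5, C4 and C2 form a ring of six atoms, and the approach is endo.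

The saddle point and the minima on both sides were optimised once; each further level is a single point on those structures. How high is the barrier at the level of the optimisation, and what does each other level make of it? A convention is needed before any energy: the level is B3LYP-D3(BJ)/def2-SVP in the gas phase and the energies are given in electronic energy, unless something else is named; a barrier is counted from the separated molecules.

For the barriers, keeping the structures of the saddle point and of the minima on both sides as B3LYP-D3(BJ)/def2-SVP gave them, the barrier in electronic energy above the separated molecules in the gas phase is 9.7 kcal/mol at B3LYP-D3(BJ)/def2-SVP, 10.8 kcal/mol at B3LYP-D3(BJ)/6-31G(d), 15.7 kcal/mol at M06-2X/def2-TZVP, 15.4 kcal/mol at ωB97M-V/def2-TZVP and 19.0 kcal/mol at ωB97X-D/def2-TZVP.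

What does the step release? The level of the optimisation yields a -16.2 kcal/mol reaction energy in electronic energy between the separate, relaxed molecules of the two sides at B3LYP-D3(BJ)/def2-SVP in the gas phase. With the second basis set the result is a -16.7 kcal/mol reaction energy in electronic energy between the separate, relaxed molecules of the two sides at B3LYP-D3(BJ)/6-31G(d)//B3LYP-D3(BJ)/def2-SVP in the gas phase. Next comes a -13.8 kcal/mol reaction energy in electronic energy between the separate, relaxed molecules of the two sides at M06-2X/def2-TZVP//B3LYP-D3(BJ)/def2-SVP in the gas phase. Then there is a -17.4 kcal/mol reaction energy in electronic energy between the separate, relaxed molecules of the two sides at ωB97M-V/def2-TZVP//B3LYP-D3(BJ)/def2-SVP in the gas phase. The remaining level has a -13.9 kcal/mol reaction energy in electronic energy between the separate, relaxed molecules of the two sides at ωB97X-D/def2-TZVP//B3LYP-D3(BJ)/def2-SVP in the gas phase.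

How does each barrier stand against that of the optimisation level? In the same order, going from B3LYP-D3(BJ)/def2-SVP to M06-2X/def2-TZVP//B3LYP-D3(BJ)/def2-SVP, in electronic energy in the gas phase, raises the barrier, counted from the separated molecules, by 5.9 kcal/mol. Likewise, going from B3LYP-D3(BJ)/def2-SVP to ωB97M-V/def2-TZVP//B3LYP-D3(BJ)/def2-SVP, in electronic energy in the gas phase, raises the barrier, counted from the separated molecules, by 5.6 kcal/mol. Finally, going from B3LYP-D3(BJ)/def2-SVP to ωB97X-D/def2-TZVP//B3LYP-D3(BJ)/def2-SVP, in electronic energy in the gas phase, raises the barrier, counted from the separated molecules, by 9.3 kcal/mol.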